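Exam question: for the step `C[Si](C)(C)C[C@H:2]1[CH:9]=[CH:3][CH2:5][O:4][C:7]1=O>>C[Si](C)(C)C/[CH:2]=[CH:9]/[CH:3]=[CH2:5].O=[C:7]=[O:4]`, how high is the barrier, and how far does the number differ from one level of theory to another?

Two bonds have to break: C2-C7 and C5-O4. C2-C9, C3-C5 and O4-C7 each rise to a double bond, and C9-C3 drops to a single bond. The reactant `C[Si](C)(C)C[C@H:2]1[CH:9]=[CH:3][CH2:5][O:4][C:7]1=O` has a six-membered ring of C2, C9, C3, C5, O4 and C7, with the trimethylsilylmethyl group on C2 and a carbonyl oxygen on C7. Once the ring has opened, the diene `C=C/C=C/C[Si](C)(C)C` and carbon dioxide `O=C=O` stand apart. The step drawn here, read from left to right, is a retro-hetero-Diels-Alder loss of carbon dioxide from a 3,6-dihydro-2-pyranone to a diene.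

The saddle point and the minima on both sides were optimised at B3LYP-D3(BJ)/def2-SVP, and every other level here is a single point on those geometries. How high is the barrier at the geometry's own level, and what does each other level give? Barriers are counted from the reactant at its lowest located minimum; unless something else is named they are given in electronic energy, in the gas phase, at B3LYP-D3(BJ)/def2-SVP.

The calculation at the geometry's own level gives a barrier of 38.6 kcal/mol in electronic energy above the reactant at its lowest located minimum at B3LYP-D3(BJ)/def2-SVP in the gas phase. A single point that keeps the density functional and changes the basis set yields a barrier of 37.7 kcal/mol in electronic energy above the reactant at its lowest located minimum at B3LYP-D3(BJ)/6-31G(d)//B3LYP-D3(BJ)/def2-SVP in the gas phase. A second basis set on that density functional yields a barrier of 35.1 kcal/mol in electronic energy above the reactant at its lowest located minimum at B3LYP-D3(BJ)/def2-TZVP//B3LYP-D3(BJ)/def2-SVP in the gas phase. Two other functionals remain, and the first of them comes out with a barrier of 43.3 kcal/mol in electronic energy above the reactant at its lowest located minimum at ωB97M-V/def2-TZVP//B3LYP-D3(BJ)/def2-SVP in the gas phase. The second comes out with a barrier of 42.2 kcal/mol in electronic energy above the reactant at its lowest located minimum at ωB97X-D/def2-TZVP//B3LYP-D3(BJ)/def2-SVP in the gas phase.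

Now the reaction energies, in the same order of levels. The geometry's own level has a -0.9 kcal/mol reaction energy in electronic energy between the separate, relaxed molecules of the two sides at B3LYP-D3(BJ)/def2-SVP in the gas phase. The first single point has a 0.0 kcal/mol reaction energy in electronic energy between the separate, relaxed molecules of the two sides at B3LYP-D3(BJ)/6-31G(d)//B3LYP-D3(BJ)/def2-SVP in the gas phase. The second basis set brings a -8.5 kcal/mol reaction energy in electronic energy between the separate, relaxed molecules of the two sides at B3LYP-D3(BJ)/def2-TZVP//B3LYP-D3(BJ)/def2-SVP in the gas phase. The first of the other functionals brings a -1.6 kcal/mol reaction energy in electronic energy between the separate, relaxed molecules of the two sides at ωB97M-V/def2-TZVP//B3LYP-D3(BJ)/def2-SVP in the gas phase. The second of them brings a -4.5 kcal/mol reaction energy in electronic energy between the separate, relaxed molecules of the two sides at ωB97X-D/def2-TZVP//B3LYP-D3(BJ)/def2-SVP in the gas phase.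

What remains is the size of each shift against the geometry's own level. For the first basis set, going from B3LYP-D3(BJ)/def2-SVP to B3LYP-D3(BJ)/6-31G(d)//B3LYP-D3(BJ)/def2-SVP, in electronic energy in the gas phase, moves the barrier, counted from the reactant at its lowest located minimum, by 0.9 kcal/mol, which counts as about the same. For the second basis set, going from B3LYP-D3(BJ)/def2-SVP to B3LYP-D3(BJ)/def2-TZVP//B3LYP-D3(BJ)/def2-SVP, in electronic energy in the gas phase, lowers the barrier, counted from the reactant at its lowest located minimum, by 3.5 kcal/mol. For the first of the other functionals, going from B3LYP-D3(BJ)/def2-SVP to ωB97M-V/def2-TZVP//B3LYP-D3(BJ)/def2-SVP, in electronic energy in the gas phase, raises the barrier, counted from the reactant at its lowest located minimum, by 4.7 kcal/mol. For the second of them, going from B3LYP-D3(BJ)/def2-SVP to ωB97X-D/def2-TZVP//B3LYP-D3(BJ)/def2-SVP, in electronic energy in the gas phase, raises the barrier, counted from the reactant at its lowest located minimum, by 3.6 kcal/mol.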